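The forecaster saw the drawn structures, the list of bonds that change, the level and the medium. It saw no number of the calculation. The starting molecule is `[H]/N=C1/NC(=O)N1N`, a ring of four atoms in which two nitrogens and two carbons alternate. With labels the step reads `[H]/N=[C:4]1/[NH:9][C:1](=O)[N:6]1N>>N[N:6]=[C:1]=O.N=[C:4]=[NH:9]`. C1 carries the carbonyl oxygen, C4 the imine group outside the ring, and N6 an amino group. N6-C4 breaks and N9-C1 breaks, so the ring falls into two pieces, `NN=C=O` and `N=C=N`.

Which of the two breaking bonds would be stretched further at the saddle point? The forecaster reasoned that stretching N6-C4 would leave C4 between two nitrogens that could steady it. It thought that the negative character growing on N6 would spread into the carbonyl group at C1. It expected the amino group on N6 to push electron density toward C1 as well. From this the forecaster concluded that N6-C4 should be strongly stretched at the transition state, and that N9-C1 should be only somewhat lengthened.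

Where on the path would the transition state lie? The forecaster argued that one old bond would be nearly gone while the other would hardly have started, and that the two new double bonds would be only partly made. It judged that such a geometry should sit midway, so it expected a central transition state.

How high would the barrier be? The forecaster thought that a thermal four-centre cleavage would be awkward in orbital terms, and that an uneven path would ease it. It expected the push and pull of the substituents to help, and it expected some amide-type stabilisation to be given up on the way.

Now the geometry. At the start the calculation gives N6-C4 at 1.43 Å at the reactant end of the path and N9-C1 at 1.41 Å. At the saddle point it gives 2.34 Å for N6-C4 and 1.62 Å for N9-C1 at the transition state, with a single imaginary frequency of 311i cm-1.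

How far has each bond changed? Here by bond order is meant the Wiberg bond order in the IAO basis, by charge the IAO charge, at B3LYP-D3(BJ)/def2-SVP. By this measure N6-C4 stands at 87% of its change in bond order at the transition state, and N9-C1 stands at 38% of its change in bond order. As for the course of the path, along the path the bonds change in one stage, and along the path N6-C4 changes before N9-C1.

On the energies, what follows is electronic energy at ωB97M-V/def2-TZVP on geometries from B3LYP-D3(BJ)/def2-SVP in the gas phase wherever nothing else is named, with each barrier counted from the minimum at the reactant end of the path. The calculation gives a barrier of 45.6 kcal/mol in electronic energy above the minimum at the reactant end of the path at ωB97M-V/def2-TZVP//B3LYP-D3(BJ)/def2-SVP in the gas phase. For the step as a whole it gives a reaction energy of 22.3 kcal/mol in electronic energy between the minima at the two ends of the path at ωB97M-V/def2-TZVP//B3LYP-D3(BJ)/def2-SVP in the gas phase.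

The verdicts come item by item. On the first length, the blind forecast of 2.15 Å for N6-C4 at the transition state came out 0.19 Å too short. On the second length, the forecast of 1.75 Å for N9-C1 came out 0.13 Å too long, which counts as a hit. On the place of the saddle point, the blind forecast that the transition state would be central does not hold: this is a late transition state. On the height, the blind forecast of 38.0 kcal/mol for the barrier in electronic energy above the minimum at the reactant end of the path at ωB97M-V/def2-TZVP//B3LYP-D3(BJ)/def2-SVP in the gas phase came out 7.6 kcal/mol too low.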